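We begin at the reactant end of the path, with both structures on the board. The step as drawn is `O=C(C(F)(F)F)/[CH:5]=[S+:3]/[O-:1].FC(F)C[C:4]#[CH:9]>>O=C(C(F)(F)F)[C@@H:5]1[S:3][O:1][CH:9]=[C:4]1CC(F)F`. As drawn, from left to right, this step is a 1,3-dipolar cycloaddition of a sulfine (a thiocarbonyl oxide) to an alkyne. This sulfine has two forms, and this step starts from the one with the larger group on carbon across from the oxygen; its barrier and reaction energy count from that form alone.

Let us read the left side. In the sulfine, C5 carries one hydrogen and a carbonyl group that bears the trifluoromethyl group, and C5 is double-bonded to S3. S3 has the formal positive charge, and O1, bonded to S3, has the formal negative charge. The alkyne has its triple bond between C4 and C9: C9 is the terminal carbon with its hydrogen, and C4 carries the difluoroethyl chain.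

Now the right side. C5 is bonded to C4 and O1 to C9, so two bonds form, C5-C4 and O1-C9, and a five-membered ring closes, running through C5, S3, O1, C9 and C4. In that ring C5-S3 drops to a single bond, C4-C9 is drawn as a double bond, and the formal charges on S3 and O1 are gone.

We now walk along the path with numbers in hand. Here the level is B3LYP-D3(BJ)/def2-SVP in the gas phase, energies are told in electronic energy and a barrier is measured from the complex of the two partners, save where something else is named. By bond order is meant the Wiberg bond order in the IAO basis.

Our eyes go to the atom pairs C5 and C4, O1 and C9. At 24% of the stretch of the path in which the bonds change, the electronic energy at B3LYP-D3(BJ)/def2-SVP in the gas phase is 14.2 kcal/mol above the complex of the two partners, with C5-C4 at 2.44 Å (bond order 0.16), O1-C9 at 2.24 Å (0.18).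

Where does the transition state lie? The transition state lies at 39% of the stretch of the path in which the bonds change. The reacting atoms there form a ring of five atoms, and the carbonyl group on C5 is s-trans, with its oxygen on the side of its bond to C5 away from the double bond C5-S3.

How high is the barrier? The calculation gives a barrier that comes to 16.7 kcal/mol above the complex of the two partners, in electronic energy at B3LYP-D3(BJ)/def2-SVP in the gas phase. Right beside it stands a barrier that comes to 25.9 kcal/mol above the complex of the two partners, in electronic energy at ωB97M-V/def2-TZVP//B3LYP-D3(BJ)/def2-SVP in the gas phase.

How far have the bond changes come at this saddle point? Judged by how far the bond changes have come at the transition state, 31% on average (under 40% early, over 60% late), the transition state is early; the per cent of the stretch says where it lies on the way, which is another measure. Along the path the bonds change in one stage.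

We turn to C5-C4 and O1-C9 once more, on the far side of the saddle point. At 97% of the stretch of the path in which the bonds change, the electronic energy at B3LYP-D3(BJ)/def2-SVP in the gas phase is 37.9 kcal/mol below the complex of the two partners, with C5-C4 at 1.64 Å (bond order 0.92), O1-C9 at 1.40 Å (1.04). From the point at 97% of that stretch the energy has 18.4 kcal/mol yet to fall to the minimum at the product end of the path. The step as a whole comes with a reaction energy that comes to -56.3 kcal/mol between the minima at the two ends of the path, in electronic energy at B3LYP-D3(BJ)/def2-SVP in the gas phase. The def2-SVP basis is too small for the bonds of oxidised sulfur. B3LYP-D3(BJ)/def2-SVP puts this step's reaction energy too low: on the same geometries ωB97M-V/def2-TZVP gives -47.3 kcal/mol.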